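The bonds to be made and broken all stand in this drawing: `CC(C)[C:1]#[N+:5][O-:7].C[C:2]#[CH:4]>>CC(C)[c:1]1[n:5][o:7][cH:4][c:2]1C`. Two bonds form, C1-C2 and O7-C4, and no bond breaks outright. C1 carries the isopropyl group, C2 carries the methyl group and C4 carries its hydrogen. On the left, N5 has a formal plus charge and O7 a formal minus charge, while C1-N5 and C2-C4 are both drawn as triple bonds. On the right, C1, N5, O7, C4 and C2 make a ring of five atoms. As drawn, from left to right, this step is a 1,3-dipolar cycloaddition of a nitrile oxide to an alkyne.

At the saddle point the reacting atoms form a ring of five atoms. That saddle point and the minima on both sides were optimised at B3LYP-D3(BJ)/def2-SVP in gas phase, and every other level is a single point on those geometries. How high is the barrier at the geometry's own level? What happens to that figure at each of the other levels? And what does each level give for the whole step?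

Unless the sentence names something else, read every energy as electronic energy at B3LYP-D3(BJ)/def2-SVP in the gas phase and every barrier as measured from the separated molecules.

Take the dispersion term on its own to begin with: at B3LYP-D3(BJ)/def2-SVP, in electronic energy, the D3(BJ) dispersion term lowers the barrier, counted from the separated molecules, by 6.1 kcal/mol. Next comes a change of basis set alone, and going from B3LYP-D3(BJ)/def2-SVP to B3LYP-D3(BJ)/def2-TZVP//B3LYP-D3(BJ)/def2-SVP, in electronic energy in the gas phase, raises the barrier, counted from the separated molecules, by 2.6 kcal/mol. Three further levels remain. For the first of these, going from B3LYP-D3(BJ)/def2-SVP to M06-2X/6-31G(d)//B3LYP-D3(BJ)/def2-SVP, in electronic energy in the gas phase, raises the barrier, counted from the separated molecules, by 3.7 kcal/mol. For the second, going from B3LYP-D3(BJ)/def2-SVP to M06-2X/6-311+G(d,p)//B3LYP-D3(BJ)/def2-SVP, in electronic energy in the gas phase, raises the barrier, counted from the separated molecules, by 5.7 kcal/mol. For the third, going from B3LYP-D3(BJ)/def2-SVP to M06-2X/def2-TZVP//B3LYP-D3(BJ)/def2-SVP, in electronic energy in the gas phase, raises the barrier, counted from the separated molecules, by 7.5 kcal/mol.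

Now the barriers themselves, in the same order. The optimised saddle point stands at a barrier that comes to 12.7 kcal/mol above the separated molecules, in electronic energy at B3LYP-D3(BJ)/def2-SVP in the gas phase. With the dispersion term taken away, the same structures carry a barrier that comes to 18.8 kcal/mol above the separated molecules, in electronic energy at B3LYP/def2-SVP//B3LYP-D3(BJ)/def2-SVP in the gas phase. The change of basis set brings a barrier that comes to 15.3 kcal/mol above the separated molecules, in electronic energy at B3LYP-D3(BJ)/def2-TZVP//B3LYP-D3(BJ)/def2-SVP in the gas phase. The first of the three further levels gives a barrier that comes to 16.4 kcal/mol above the separated molecules, in electronic energy at M06-2X/6-31G(d)//B3LYP-D3(BJ)/def2-SVP in the gas phase. The second gives a barrier that comes to 18.4 kcal/mol above the separated molecules, in electronic energy at M06-2X/6-311+G(d,p)//B3LYP-D3(BJ)/def2-SVP in the gas phase. The third gives a barrier that comes to 20.2 kcal/mol above the separated molecules, in electronic energy at M06-2X/def2-TZVP//B3LYP-D3(BJ)/def2-SVP in the gas phase.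

That leaves the two ends of the step, with the ring closed on the right. The optimised minima come out with a -79.0 kcal/mol reaction energy between the separate, relaxed molecules of the two sides, in electronic energy at B3LYP-D3(BJ)/def2-SVP in the gas phase. With the dispersion term taken away, the calculation has a -72.7 kcal/mol reaction energy between the separate, relaxed molecules of the two sides, in electronic energy at B3LYP/def2-SVP//B3LYP-D3(BJ)/def2-SVP in the gas phase. The change of basis set brings a -72.6 kcal/mol reaction energy between the separate, relaxed molecules of the two sides, in electronic energy at B3LYP-D3(BJ)/def2-TZVP//B3LYP-D3(BJ)/def2-SVP in the gas phase. The first of the three further levels gives a -85.5 kcal/mol reaction energy between the separate, relaxed molecules of the two sides, in electronic energy at M06-2X/6-31G(d)//B3LYP-D3(BJ)/def2-SVP in the gas phase. The second gives a -78.0 kcal/mol reaction energy between the separate, relaxed molecules of the two sides, in electronic energy at M06-2X/6-311+G(d,p)//B3LYP-D3(BJ)/def2-SVP in the gas phase. The third gives a -76.5 kcal/mol reaction energy between the separate, relaxed molecules of the two sides, in electronic energy at M06-2X/def2-TZVP//B3LYP-D3(BJ)/def2-SVP in the gas phase.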